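`C/[N+:7]([CH2-:2])=[CH:5]/C.C[C:8]#[C:9]CO`

The question is what exchanging the hydroxymethyl group on C9 for a trifluoromethyl group does to the barrier of this cycloaddition and to its transition state.

The hydroxymethyl member is drawn as `C/[N+:7]([CH2-:2])=[CH:5]/C.C[C:8]#[C:9]CO>>C[N:7]1[CH2:2][C:8](C)=[C:9](CO)[C@@H:5]1C`. In `C/[N+:7]([CH2-:2])=[CH:5]/C`, N7 carries a methyl group and joins C2, a methylene end, and C5, which bears a methyl group. In `C[C:8]#[C:9]CO`, C8 bears a methyl group and C9 bears the hydroxymethyl group. The trifluoromethyl member uses `C[C:8]#[C:9]C(F)(F)F` as its alkyne. The two reactions differ in that one group, and it sits directly on C9, an atom that gains a bond. Two bonds form, C5-C9 and C2-C8, and the product holds a ring of five atoms.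

From the structures one would expect the trifluoromethyl group to pull electron density out of the triple bond and to lower the empty orbital of the alkyne. The forecaster reasoned that this would narrow the orbital gap to the filled orbital of the ylide. The forecaster reasoned that the hydroxymethyl group would do little to those orbitals. The forecaster expected the trifluoromethyl member to have the lower barrier, and it also guessed the size of the gap.

Unless the sentence names something else, read every energy as electronic energy at ωB97M-V/def2-TZVP on geometries from B3LYP-D3(BJ)/def2-SVP in the gas phase and every barrier as measured from the separated molecules. On the order of the two members, the blind forecast that the trifluoromethyl member would have the lower barrier holds: the barrier in electronic energy above the separated molecules at ωB97M-V/def2-TZVP//B3LYP-D3(BJ)/def2-SVP in the gas phase for the trifluoromethyl member, -3.4 kcal/mol, is lower than that for the hydroxymethyl member, 1.9 kcal/mol. In the calculation, the barrier in electronic energy above the separated molecules at ωB97M-V/def2-TZVP//B3LYP-D3(BJ)/def2-SVP in the gas phase of the hydroxymethyl member lies 5.3 kcal/mol above that of the trifluoromethyl member. The blind forecast of 3.5 kcal/mol for the gap by which the trifluoromethyl member would lie below the other, both barriers taken in electronic energy above the separated molecules at ωB97M-V/def2-TZVP//B3LYP-D3(BJ)/def2-SVP in the gas phase, came out 1.8 kcal/mol too small, which counts as a hit.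

Bond orders are Wiberg bond orders in the IAO basis and charges are IAO charges, at B3LYP-D3(BJ)/def2-SVP. The varied group stands on C9. The next bond to ask about is C5-C9. C5-C9 at the transition state of the trifluoromethyl member, 2.54 Å, is longer than that bond at the transition state of the hydroxymethyl member, 2.49 Å. The other new bond is C2-C8. C2-C8 at the transition state of the hydroxymethyl member, 2.45 Å, is shorter than that bond at the transition state of the trifluoromethyl member, 2.58 Å. On how evenly the two bonds change, C2-C8 and C5-C9 are about equally far along at the transition state of the trifluoromethyl member, and C2-C8 and C5-C9 are about equally far along at the transition state of the hydroxymethyl member. On the position along the path, the transition state is early in both members. For the whole step, from the separate molecules to the ring, the reaction energy in electronic energy between the separate, relaxed molecules of the two sides at ωB97M-V/def2-TZVP//B3LYP-D3(BJ)/def2-SVP in the gas phase for the hydroxymethyl member, -85.1 kcal/mol, is higher than that for the trifluoromethyl member, -89.5 kcal/mol.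

The charges at the transition state complete the comparison. The carbon that bears the varied group shows a contrast: the charge on C9 at the transition state of the hydroxymethyl member, -0.13 e, is more positive than that at the transition state of the trifluoromethyl member, -0.18 e. At the methyl-bearing end of the reactant with N7, the charge on C5 at the transition state of the trifluoromethyl member, -0.12 e, and that at the transition state of the hydroxymethyl member, -0.13 e, are about the same, and at its methylene end, the charge on C2 at the transition state of the trifluoromethyl member, -0.34 e, is more negative than that at the transition state of the hydroxymethyl member, -0.31 e. On the methyl-bearing alkyne carbon, the charge on C8 at the transition state of the hydroxymethyl member, -0.08 e, is more negative than that at the transition state of the trifluoromethyl member, -0.01 e.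

Does the charge on C8 go along with the barrier here?

In this pair the lower barrier in electronic energy above the separated molecules at ωB97M-V/def2-TZVP//B3LYP-D3(BJ)/def2-SVP in the gas phase goes with the less negative charge on C8 at the transition state.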